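What happens in the step `C[C:2](=O)[O:6]/[CH:1]=[CH:9]\[CH:7]=[N:8]\C1OCCO1>>C[C:2](=O)[N:8](C1OCCO1)/[CH:7]=[CH:9]\[CH:1]=[O:6]`, and how does its barrier compare between two kinds of calculation?

Two bonds have to be made and broken: N8-C2 forms and O6-C2 breaks. As drawn, from left to right, this step is a 1,5-shift of an acyl group from oxygen to nitrogen. In the reactant, C2 is the carbonyl carbon of an acetyl group: it bears a methyl group and a doubly bonded oxygen, and its third neighbour is O6. On its other side O6 is bonded to C1, a carbon carrying one hydrogen and joined to C9 by a double bond. C9 is singly bonded to C7, and C7 carries one hydrogen and is joined to N8 by a double bond. N8 is an imine nitrogen, and its other neighbour is a carbon of a five-membered ring with two oxygen atoms, the carbon that lies between those two oxygens. In the product, N8 is an amide nitrogen bonded to C2, and C1 is an aldehyde carbon: C1-O6 rises to a double bond, C7-C9 rises to a double bond, C9-C1 drops to a single bond and N8-C7 drops to a single bond.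

On geometries from B3LYP-D3(BJ)/def2-SVP throughout: electronic energies in the gas phase, with barriers from the reactant at its lowest located minimum. 10.6 kcal/mol at B3LYP-D3(BJ)/def2-SVP, 14.4 kcal/mol at B3LYP-D3(BJ)/def2-TZVP: this step's barrier moves by +3.8 kcal/mol between the two. The class's own record, 146 steps computed alike: a median move of +2.0 kcal/mol, eight of ten from +0.8 kcal/mol to +2.7 kcal/mol: this step lies over the upper end of that span. For a next step computed alike expect the barrier at B3LYP-D3(BJ)/def2-TZVP within 1.2 kcal/mol of its barrier at B3LYP-D3(BJ)/def2-SVP plus the class's median: of the steps counted, eight of ten or more bear that out. Two distances for this step: 3.8 kcal/mol between its barriers at B3LYP-D3(BJ)/def2-SVP and at B3LYP-D3(BJ)/def2-TZVP as they stand, 1.8 kcal/mol once the median is added (12.6 kcal/mol): the latter is outside the allowance. This step is itself among the 146 steps counted.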